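`C[C:5]#[N+:2][CH2-:6].CC/[CH:1]=[CH:9]/[N+](=O)[O-]`

Two new bonds have to be made: C5-C1 forms and C6-C9 forms. Nothing is broken outright. The two molecules are `C[C:5]#[N+:2][CH2-:6]` and `CC/[CH:1]=[CH:9]/[N+](=O)[O-]`. In the first, C5 and C6 flank N2, and C6 carries the formal negative charge. In the second, C1 bears the ethyl group and C9 the nitro group. Joining the ends gives `CC[C@H:1]1[C:5](C)=[N:2][CH2:6][C@@H:9]1[N+](=O)[O-]`, whose ring has five members.

How high does the saddle point of this step lie? The question needs a convention. For what comes next, the level is ωB97M-V/def2-TZVP//B3LYP-D3(BJ)/def2-SVP in the gas phase and the energies are given in electronic energy, unless something else is named; a barrier is counted from the separated molecules. In the calculation the saddle point has a -1.6 kcal/mol barrier in electronic energy above the separated molecules at ωB97M-V/def2-TZVP//B3LYP-D3(BJ)/def2-SVP in the gas phase.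

What does the zero-point energy do to this number? With it the step has a -0.5 kcal/mol barrier in electronic energy with zero-point energy above the separated molecules at ωB97M-V/def2-TZVP//B3LYP-D3(BJ)/def2-SVP in the gas phase.

And the thermal terms of the enthalpy? The computed value is a -0.9 kcal/mol barrier in enthalpy above the separated molecules at ωB97M-V/def2-TZVP//B3LYP-D3(BJ)/def2-SVP in the gas phase.

What happens on the way to free energy? Here the same saddle point shows an 11.3 kcal/mol barrier in free energy (harmonic, 1 atm) above the separated molecules at ωB97M-V/def2-TZVP//B3LYP-D3(BJ)/def2-SVP in the gas phase. As for the size of that move, going from electronic energy to free energy (harmonic, 1 atm) at B3LYP-D3(BJ)/def2-SVP in the gas phase raises the barrier, counted from the separated molecules, by 12.9 kcal/mol.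

How are the softest vibrations to be counted? In the treatment after Grimme each vibration's entropy lies between that of a harmonic oscillator and that of a free rotor, closer to the rotor the softer the vibration is, while zero-point energy and enthalpy stay harmonic. Treated in this way, the step has a 12.1 kcal/mol barrier in free energy (low modes after Grimme, 1 atm) above the separated molecules at ωB97M-V/def2-TZVP//B3LYP-D3(BJ)/def2-SVP in the gas phase.

What do other levels of theory make of the same geometries? Side by side, the barrier in electronic energy above the separated molecules in the gas phase, always with the saddle point and the minima on both sides as optimised at B3LYP-D3(BJ)/def2-SVP, comes to -5.0 kcal/mol at B3LYP-D3(BJ)/def2-SVP, -6.3 kcal/mol at B3LYP-D3(BJ)/6-31G(d), -3.7 kcal/mol at M06-2X/6-311+G(d,p) and -1.6 kcal/mol at ωB97M-V/def2-TZVP. Against the geometry's own level, set against B3LYP-D3(BJ)/def2-SVP, B3LYP-D3(BJ)/6-31G(d)//B3LYP-D3(BJ)/def2-SVP lowers the barrier, counted from the separated molecules, by 1.3 kcal/mol, both in electronic energy in the gas phase. For the other functional, set against B3LYP-D3(BJ)/def2-SVP, M06-2X/6-311+G(d,p)//B3LYP-D3(BJ)/def2-SVP raises the barrier, counted from the separated molecules, by 1.4 kcal/mol, both in electronic energy in the gas phase.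

Which standard state is meant? That is the remaining choice among the kinds of energy. With the harmonic entropies the calculation yields a 9.4 kcal/mol barrier in free energy (harmonic, 1 M) above the separated molecules at ωB97M-V/def2-TZVP//B3LYP-D3(BJ)/def2-SVP in the gas phase. With the soft vibrations treated after Grimme the optimised saddle point stands at a 10.2 kcal/mol barrier in free energy (low modes after Grimme, 1 M) above the separated molecules at ωB97M-V/def2-TZVP//B3LYP-D3(BJ)/def2-SVP in the gas phase.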